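Trimethylsilyl member: `C[Si](C)(C)[C:5]1=[CH:1][C@@H:4](C)[S:7](=O)(=O)[CH2:2]1>>C[Si](C)(C)[C:5](/[CH:1]=[CH:4]/C)=[CH2:2].O=[S:7]=O`

Cyclobutyl member: `C[C@H:4]1[CH:1]=[C:5](C2CCC2)[CH2:2][S:7]1(=O)=O>>C/[CH:4]=[CH:1]/[C:5](C1CCC1)=[CH2:2].O=[S:7]=O`

The two reactions shown share their class: either one, taken from left to right as drawn, is a cheletropic loss of sulfur dioxide from a 3-sulfolene to a diene.

The same in both members: the atoms C1, C2, C4, C5 and S7, every bond change among them, and the methyl group on C4. The left-hand side is one molecule with a five-membered ring. Going round it: C5 is double-bonded to C1, C1 joins C4, C4 joins S7, S7 joins C2, and C2 joins C5; S7 carries two oxygens. The right-hand side is two molecules: sulfur dioxide, made of S7 and its oxygens, and an open-chain diene with the carbon sequence C2, C5, C1, C4. Gone on the right: C4-S7 and C2-S7, the two bonds that break. New on the right: C4-C1 rises to a double bond and C5-C2 rises to a double bond, while C1-C5 drops to a single bond. The one changed group is the substituent on C5: trimethylsilyl, attached through silicon, in the trimethylsilyl member; cyclobutyl, attached through a carbon of its four-membered ring, in the cyclobutyl member. On each side it sits right on C5, itself an atom whose bonds change: in the ring between C1 and C2, in the diene on an inner carbon bonded to C1 and C2.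

The level B3LYP-D3(BJ)/def2-SVP and the gas phase are common to the four reaction energies; lower means further towards the negative; at 1.0 kcal/mol or less apart, two reaction energies are too close to call; the same structures, optimised at B3LYP-D3(BJ)/def2-SVP, are used for both kinds of energy, and the harmonic frequencies come from that level; one definition serves both members: right-hand side less left-hand side, taken between the separate, relaxed molecules of the two sides; a molecule's zero-point-corrected energy takes in, beside the electronic energy, the energy that its harmonic vibrations keep at absolute zero. The trimethylsilyl member's reaction energy in electronic energy amounts to 11.1 kcal/mol, the cyclobutyl member's to 10.0 kcal/mol; the two differ by 1.1 kcal/mol, with the cyclobutyl member the lower. The reaction energies in the zero-point-corrected energy are 7.4 kcal/mol (the trimethylsilyl member) and 6.3 kcal/mol (the cyclobutyl member); the difference comes to 1.1 kcal/mol, and the lower value belongs to the cyclobutyl member. The difference, the cyclobutyl member's reaction energy less the trimethylsilyl member's, is itself a reaction energy: that of a formal exchange, the cyclobutyl member's reaction run forwards and the trimethylsilyl member's run backwards. The step from electronic energy to the zero-point-corrected energy changes the reaction energy of the trimethylsilyl member by -3.7 kcal/mol and that of the cyclobutyl member by -3.7 kcal/mol; the difference is -1.1 kcal/mol both times: unchanged to the tenth. In this class, where 406 pairs of 286 reactions are counted, a pair's difference changes by a median of 0.2 kcal/mol, against 3.5 kcal/mol for a reaction energy alone, both as sizes; in eight pairs out of ten the change is 0.3 kcal/mol or less; a lower member can be named in electronic energy in 299 pairs: in the zero-point-corrected energy the same member is lower in 292, the other in none, and the call is too close in 7; this pair is one of the pairs counted for the class. If a pair is a new one of this class, estimate the difference in the zero-point-corrected energy by the one in electronic energy; eight times out of ten the two lie within 0.3 kcal/mol; in 292 of the 299 ranked pairs the lower member stays the same; for a single reaction energy the median shift is 3.5 kcal/mol: at least twice a difference's 0.2 kcal/mol; what is measured is the change of the kind of energy, not the error of the harmonic treatment. In this pair the difference is the same to the tenth at both settings, within the rule's 0.3 kcal/mol; and the cyclobutyl member keeps the lower reaction energy from electronic energy to the zero-point-corrected energy.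

How often such an estimate holds was counted on some computed cases of the class; for further cases it may hold less often.

With the geometries unchanged, a better level, ωB97M-V/def2-TZVP, gives electronic reaction energies of +20.0 kcal/mol for the trimethylsilyl member and +18.8 kcal/mol for the cyclobutyl member.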